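In `C[Si](C)(C)[C:3]1=[C:4](C)[CH2:5][N:2]=[N:8][CH2:7]1>>C[Si](C)(C)[C:3]([C:4](C)=[CH2:5])=[CH2:7].[N:8]#[N:2]`, the reactant is a six-membered ring of four carbons and two nitrogens. C3 bears a trimethylsilyl group, C4 bears a methyl group, and a double bond joins these two carbons. C5 and C7 are methylene carbons: C5 is bonded to C4 and N2, C7 to C3 and N8, and a double bond joins N2 and N8. The step drawn here, read from left to right, is a retro-Diels-Alder loss of dinitrogen from a 3,6-dihydropyridazine to a diene. Two bonds break, C7-N8 and C5-N2. The first of these lies on the side of the silyl-bearing carbon C3, the second on the side of the methyl-bearing carbon C4. Each nitrogen leaves its carbon partner, and N2-N8 rises to a triple bond in the dinitrogen `N#N`. C3-C4 drops to a single bond. C7-C3 and C4-C5 each rise to a double bond. The organic product, `[CH2:5]=[C:4](C)[C:3](=[CH2:7])[Si](C)(C)C`, is an open chain of four carbons in the sequence C7, C3, C4, C5, with methylene ends at C5 and C7. All barriers rest on electronic energies from B3LYP-D3(BJ)/def2-SVP; nothing was optimised in a solvent model: the gas-phase geometries are kept, and the energy in such a model is computed on them as they are; as its zero a barrier has the reactant at its lowest located minimum. In the gas phase this step's barrier is 12.1 kcal/mol; in a conductor-like polarizable continuum model of acetonitrile it is 14.5 kcal/mol; the shift with the change of medium is +2.4 kcal/mol. In the class as counted, 345 steps, a median shift of +1.9 kcal/mol is found, and a span of +0.8 kcal/mol to +2.3 kcal/mol for eight of ten; this step, itself counted, lies above that span. As for a further step of this class, the class's rule gives that step's barrier in the conductor-like model of acetonitrile as the one in the gas phase plus 1.9 kcal/mol, plus or minus 1.1 kcal/mol, the span's greatest distance from the median; that margin is on the change of medium alone; more than half of the median shift is margin here (1.1 kcal/mol of 1.9 kcal/mol): the direction carries to a further step, the size much less so. With this step's own numbers the rule reads 12.1 kcal/mol plus 1.9 kcal/mol, or 14.0 kcal/mol, beside 14.5 kcal/mol computed in the conductor-like model of acetonitrile; the two lie 0.5 kcal/mol apart, inside the margin; without the 1.9 kcal/mol of the rule the gap is 2.4 kcal/mol; the margin goes by the span's longer side, so a step past the end that lies nearer the median may still be inside it.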